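Start with the bonds to be made and broken, and read them off the labels in this reaction: `CC(=O)[N-:7][N+:4](C)=[CH2:6].CNC(=O)[CH:8]=[CH2:9]>>CNC(=O)[C@@H:8]1[CH2:6][N:4](C)[N:7](C(C)=O)[CH2:9]1`. As drawn, from left to right, this step is a 1,3-dipolar cycloaddition of an azomethine imine to an alkene. Which bonds must you make? Two: C6-C8 and N7-C9. Which bonds must you break outright? None as drawn: C6-N4 drops to a single bond, and C8-C9 drops to a single bond. What are the two molecules? The azomethine imine is an open chain: C6 is a methylene end doubly bonded to N4, N4 carries a methyl group and the positive formal charge, and N7, joined to N4, carries an acetyl group and the negative formal charge. The alkene is an amide: C8 bears the methylcarbamoyl group and one hydrogen, and C9 is a methylene end. What do you get? A neutral five-membered ring that runs C8, C6, N4, N7, C9. C8 is a stereocentre in the product as drawn. The transition state of this step is exo, with the carbonyl of the methylcarbamoyl group s-trans to the C8-C9 double bond.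

As its zero a barrier has the separated molecules; every structure stays as optimised in the gas phase; a solvent model changes the energy alone; all barriers rest on electronic energies from B3LYP-D3(BJ)/def2-SVP. This step's barrier stands at 3.1 kcal/mol in the gas phase and at 4.5 kcal/mol in a conductor-like polarizable continuum model of toluene, a shift of +1.4 kcal/mol with the change of medium. Across the 222 steps counted in this class, the shift of the barrier has +1.6 kcal/mol as its median and +0.8 kcal/mol to +2.6 kcal/mol as the span of eight in ten; this step, itself counted, lies within that span. Where a further step of this class comes in, to get the barrier in the conductor-like model of toluene, add 1.6 kcal/mol to the one in the gas phase; the margin that goes with the estimate is 1.0 kcal/mol, the farthest that the span runs from its median; such a margin leaves the continuum model's own error aside; at 1.0 kcal/mol the margin is over half of the median's 1.6 kcal/mol: the rule says which way the barrier shifts rather than how far. Carried out on this step, the rule gives 3.1 kcal/mol plus 1.6 kcal/mol, that is 4.7 kcal/mol; in the conductor-like model of toluene the calculation finds 4.5 kcal/mol; the gap, 0.2 kcal/mol, lies inside the margin; the barrier in the gas phase, left as it is, lies 1.4 kcal/mol from the value computed in the conductor-like model of toluene.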